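As drawn, `N=[C:6]=[O:1].N[O:5][CH:4]=O>>[H]/N=[C:6](\[O:1][CH:4]=O)[O:5]N` places an imino group and the oxygen O1 on the carbon C6, and a hydrogen, a carbonyl oxygen and the oxygen O5 on the carbon C4, with an amino group on O5. Two carbon-oxygen bonds form, a carbon-oxygen bond breaks and a carbon-oxygen double bond becomes a single bond: this pattern the step shares with the other members of its class, steps that start from two molecules, all from a public data set, all recomputed alike. The class takes in which changing bonds share an atom and leaves out all else in a structure; in size the members go up to 10 non-hydrogen atoms. The molecule that holds C6 is isocyanic acid, `N=[C:6]=[O:1]`: C6 has two double bonds, one to the imino nitrogen and one to O1, and no single bond. The molecule that holds C4 is the formic ester of hydroxylamine, `N[O:5][CH:4]=O`, in which the single bond C4-O5 ties the formyl group to the hydroxylamine oxygen. Both molecules are open chains, and no atom carries a formal charge as drawn. The C4-O5 bond breaks and the C6-O5 bond forms, which hands O5 with its amino group to C6. In the same step the C4-O1 bond forms and C6-O1 drops to a single bond. At the saddle point C6, O1, C4 and O5 form a ring of four atoms. In the product C6 bears the imino nitrogen and two oxygens, O1 with the formyl group and O5 with the amino group. Counted from the separated molecules: electronic energies, gas phase, geometries from B3LYP-D3(BJ)/def2-SVP throughout. 43.6 kcal/mol at B3LYP/def2-SVP, 39.8 kcal/mol at B3LYP-D3(BJ)/def2-SVP: this step's barrier moves by -3.8 kcal/mol between the two. The 102 steps of its class computed alike show -4.5 kcal/mol in the median for that change, eight of ten between -6.0 kcal/mol and -3.7 kcal/mol: this step lies inside that span. For a next step of this class computed alike, add the class's median to its barrier at B3LYP/def2-SVP and allow 1.5 kcal/mol either way for the barrier at B3LYP-D3(BJ)/def2-SVP: of the steps counted, eight of ten or more bear that out. This step's own barriers, 43.6 kcal/mol at B3LYP/def2-SVP and 39.8 kcal/mol at B3LYP-D3(BJ)/def2-SVP, differ by 3.8 kcal/mol; adding the median gives 39.1 kcal/mol and leaves 0.7 kcal/mol: within the allowance. This step belongs to the 102 steps counted.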